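`C[Si-:6](C)[S@@H+:2]C1(c2c(F)c(F)c(F)c(F)c2F)CC1`

Which bond has to be made and which broken between the named atoms, Si6-H2 or S2-H2? You can read it off the reaction: `C[Si-:6](C)[S@@H+:2]C1(c2c(F)c(F)c(F)c(F)c2F)CC1>>C[SiH:6](C)[S:2]C1(c2c(F)c(F)c(F)c(F)c2F)CC1`. The step drawn here, read from left to right, is a shift of a hydrogen from sulfur to silicon in the Lewis adduct of a silylene with a single thiol molecule, the second half of the insertion into the S-H bond, computed in the gas phase. Start on the left and take the atoms one at a time. What does Si6 carry in the reactant? It carries two methyl groups and S2, three bonds, with a formal negative charge and no hydrogen. And S2? It carries Si6, H2 and a ring carbon, also three bonds, with a formal positive charge. Look at that ring carbon next. It is a member of a three-membered ring whose other two members are methylene groups, and it also bears a pentafluorophenyl group, a benzene ring with a fluorine on each of its five free positions. You will notice that the two formal charges stand on neighbouring atoms, and that H2 is attached to the positive one. Now the change itself. The S2-H2 bond breaks, and the Si6-H2 bond forms. Si6 and S2 are directly bonded in the reactant. The new partner of H2 is therefore the neighbour of its old one. What is new in the product? Si6 now bears the former H2 as its fourth substituent and carries no formal charge, while S2 is a neutral sulfur with two bonds, one to Si6 and one to the ring carbon, and no hydrogen. Both barriers start from the reactant at its lowest located minimum; B3LYP-D3(BJ)/def2-SVP is the level of geometries, harmonic frequencies and energies alike; the gas is ideal, 1 atm, 298.15 K; in this class one molecule passes through the saddle point. From electronic to Gibbs free energy a barrier adds three changes: zero-point energy, thermal enthalpy, and entropy times minus the temperature. This step's correction, -2.7 kcal/mol, is the barrier in free energy, 7.4 kcal/mol, less the electronic barrier, 10.1 kcal/mol. The entropy term alone comes to -0.2 kcal/mol: a single molecule keeps its translation and nearly all its rotation on the way to the saddle point. Among 141 steps of this class the correction runs from -2.8 kcal/mol to -1.7 kcal/mol in four cases of five, with -2.2 kcal/mol as its median; the step told here lies inside that range. Take 2.2 kcal/mol off a further step's electronic barrier to estimate its barrier in free energy; of the class's counted steps at least four in five lay within the margin, 0.6 kcal/mol. Checked on this step itself: 7.9 kcal/mol from the rule, 7.4 kcal/mol from the calculation, a distance of 0.5 kcal/mol, inside the margin.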